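On seeing `N#C[CH2:2][C:7](=O)[CH:5]=[N+:6]=[N-:8]` next to `N#C[CH2:2][CH:5]=[C:7]=O` and `[N:6]#[N:8]`, the forecaster thought of a rearrangement in which nitrogen leaves and the cyanomethyl group shifts in one motion. The drawn structures fix what has to happen. C5 carries the diazo group and is joined to the carbonyl carbon C7. C7 in turn bears the methylene carbon C2, to which the cyano group is attached. In the products C2 stands on C5, C7 has become the middle carbon of a ketene, and the two nitrogen atoms N6 and N8 are a molecule of their own. Written out, C5-N6 breaks, C2-C7 breaks and C2-C5 forms.

The forecaster reasoned that the height of the barrier would depend mainly on the amount of carbon-nitrogen cleavage needed before the migrating carbon could begin to bond to C5. It reasoned that the diazo carbon's lone pair would be delocalised into the carbonyl group and that breaking up this conjugated array should cost energy. The forecaster argued that the cyano group would leave the migrating carbon somewhat poor in electrons, which should slightly disfavour its shift. An unusually low barrier was therefore not expected, even though the forecaster judged the driving force to be large.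

For the geometry, the forecaster pictured a saddle point at which the nitrogen molecule would already be leaving, with a long carbon-nitrogen distance. The new carbon-carbon bond was expected to be only beginning, with C2 roughly bridging C5 and C7. The forecaster concluded that advanced nitrogen loss and an unadvanced carbon shift would leave the transition state central.

The geometry comes up before any energy. The bond to the leaving group starts from C5-N6 at 1.31 Å at the reactant end of the path. At the optimised saddle point the structure has C5-N6 at 2.20 Å at the transition state. On this distance, the forecast of 1.95 Å for C5-N6 came out 0.25 Å too short. The next distance to ask about is that of the migrating carbon to its new partner. The calculation finds C2-C5 at 2.21 Å, against C2-C5 at 1.51 Å at the product end of the path. The blind forecast of 2.15 Å for C2-C5 at the transition state came out 0.06 Å too short, which counts as a hit. The bond that the migrating carbon must give up has C2-C7 at 1.55 Å at the reactant end of the path and C2-C7 at 1.65 Å at the transition state.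

How far has each bond come in terms of bonding? As a convention, the bond orders are of Wiberg's kind, in the IAO basis and the charges are IAO charges, at B3LYP-D3(BJ)/def2-SVP. For the leaving group, C5-N6 has covered 84% of the way to its product bond order at the transition state. For the two bonds of the migrating carbon, C2-C5 has covered 19% of the way to its product bond order, and C2-C7 has covered 23% of the way to its product bond order. The nitrogen pair shows a bond order of 2.96 for N6-N8, and the future ketene double bond shows a bond order of 1.38 for C7-C5. As for the sequence, along the path C5-N6 changes before C2-C5, and along the path C2-C7 lags behind C5-N6. In addition, the path runs in one stage. The charges can be followed on the two atoms of the breaking carbon-nitrogen bond. The computed values are N6 with a charge of 0.26 e at the reactant end of the path and N6 with a charge of 0.05 e at the transition state. Its carbon partner is found as C5 with a charge of -0.30 e at the reactant end of the path and C5 with a charge of -0.22 e at the transition state. Over all three bonds, the three forming and breaking bonds have made 42% of their change in bond order on average. Concerning the place of the saddle point on the path, the blind forecast that the transition state would be central holds: the transition state is central.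

The energies remain. For these, the level is ωB97M-V/def2-TZVP//B3LYP-D3(BJ)/def2-SVP in the gas phase and the energies are given in electronic energy, unless something else is named; a barrier is counted from the reactant at its lowest located minimum. The loss of nitrogen and the formation of the ketene come with a reaction energy in electronic energy between the separate, relaxed molecules of the two sides at ωB97M-V/def2-TZVP//B3LYP-D3(BJ)/def2-SVP in the gas phase that comes to -31.8 kcal/mol. The medium can be varied on the same structures: going from the gas phase to a conductor-like polarizable continuum model of acetonitrile at B3LYP-D3(BJ)/def2-SVP, in electronic energy, lowers the barrier, counted from the reactant at its lowest located minimum, by 1.5 kcal/mol. With the other model solvent, going from the gas phase to a conductor-like polarizable continuum model of toluene at B3LYP-D3(BJ)/def2-SVP, in electronic energy, moves the barrier, counted from the reactant at its lowest located minimum, by 0.8 kcal/mol, which counts as about the same. The method can be varied as well: keeping the structures of the saddle point and of the minima on both sides as B3LYP-D3(BJ)/def2-SVP gave them, the barrier in electronic energy above the reactant at its lowest located minimum in the gas phase is 47.6 kcal/mol at B3LYP-D3(BJ)/def2-SVP, 42.0 kcal/mol at B3LYP-D3(BJ)/def2-TZVP, 41.0 kcal/mol at M06-2X/6-311+G(d,p), 42.1 kcal/mol at ωB97X-D/6-311+G(d,p) and 37.7 kcal/mol at ωB97M-V/def2-TZVP. On the height of the climb, the blind forecast of 27.0 kcal/mol for the barrier in electronic energy above the reactant at its lowest located minimum at ωB97M-V/def2-TZVP//B3LYP-D3(BJ)/def2-SVP in the gas phase came out 10.7 kcal/mol too low.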